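`[CH2:6]=[N+:9]=[N-:4].CCOC(=O)[C:8]1=[CH:5]CCCC1`

The ester group stands on C8 of the ring of six carbons, and C5, the neighbour of C8 across the ring double bond, carries one hydrogen. In the other molecule C6 is a methylene end joined to N9, the middle nitrogen, and N4 is the terminal nitrogen. The step as drawn is `[CH2:6]=[N+:9]=[N-:4].CCOC(=O)[C:8]1=[CH:5]CCCC1>>CCOC(=O)[C@:8]12CCCC[C@H:5]1[CH2:6][N:9]=[N:4]2`. As drawn, from left to right, this step is a 1,3-dipolar cycloaddition of a diazo compound to an alkene.

Which bonds must change? Two bonds form, C6-C5 and N4-C8, and they close a new ring of five atoms that also holds N9. The bond C5-C8 drops to a single bond, and so does C6-N9. In the calculation the reacting atoms form a ring of five atoms at the transition state, and the shape is s-cis: the oxygen of the carbonyl group on C8 lies on the same side of its bond to C8 as the double bond C5-C8.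

How high should the climb be? The forecaster reasoned that the ester group would lower the barrier against that of a plain alkene. It argued that a new bond at the heavily substituted C8 would work against this. The forecaster expected the trisubstituted ring alkene to push the barrier upward.

How much energy should the step give off? The forecaster reasoned that two pi bonds would become two sigma bonds, so the step should be exothermic. It expected the lost conjugation between alkene and ester and the new fused bicycle to reduce that gain somewhat.

What, then, is the height of the climb? For what comes next, unless the sentence names something else, read every energy as electronic energy at ωB97M-V/def2-TZVP on geometries from B3LYP-D3(BJ)/def2-SVP in the gas phase and every barrier as measured from the separated molecules. The climb to the saddle point comes out as a barrier of 13.8 kcal/mol at ωB97M-V/def2-TZVP//B3LYP-D3(BJ)/def2-SVP in the gas phase, in electronic energy, above the separated molecules. As for the height of that climb, the blind forecast of 16.0 kcal/mol for the barrier in electronic energy above the separated molecules at ωB97M-V/def2-TZVP//B3LYP-D3(BJ)/def2-SVP in the gas phase lies 2.2 kcal/mol over the calculated value.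

From where does that count begin? The separated molecules are one start, and the complex of the two partners is another. Counted from there, the same saddle point has a barrier of 19.2 kcal/mol at ωB97M-V/def2-TZVP//B3LYP-D3(BJ)/def2-SVP in the gas phase, in electronic energy, above the complex of the two partners.

How far apart do the two zeros lie? Counted from the complex of the two partners the barrier in electronic energy at B3LYP-D3(BJ)/def2-SVP in the gas phase is 7.5 kcal/mol higher than counted from the separated molecules. One caution: in a basis of this size each partner borrows the other's basis functions once the two are close, which lowers the complex and the transition state by a few kcal/mol against the separated molecules (basis-set superposition).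

And the level of theory? Level after level on the same structures (the saddle point and the minima on both sides, from B3LYP-D3(BJ)/def2-SVP), the barrier in electronic energy above the separated molecules in the gas phase reads 9.9 kcal/mol at B3LYP-D3(BJ)/def2-SVP, 16.9 kcal/mol at B3LYP/6-31G(d), 15.4 kcal/mol at M06-2X/def2-TZVP and 13.8 kcal/mol at ωB97M-V/def2-TZVP. Set against B3LYP-D3(BJ)/def2-SVP, B3LYP/6-31G(d)//B3LYP-D3(BJ)/def2-SVP raises the barrier, counted from the separated molecules, by 7.0 kcal/mol; both barriers are in electronic energy in the gas phase. Beside it, set against B3LYP-D3(BJ)/def2-SVP, M06-2X/def2-TZVP//B3LYP-D3(BJ)/def2-SVP raises the barrier, counted from the separated molecules, by 5.5 kcal/mol; both barriers are in electronic energy in the gas phase.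

What does the surrounding medium do? The calculation takes it in four continuum settings. To begin, the barrier, counted from the separated molecules, moves by 0.2 kcal/mol on the way from the gas phase into a conductor-like polarizable continuum model of toluene, at B3LYP-D3(BJ)/def2-SVP, in electronic energy: the two values count as about the same. Next, the barrier, counted from the separated molecules, moves by 0.4 kcal/mol on the way from the gas phase into the SMD (solvation model based on density) continuum model of toluene, at B3LYP-D3(BJ)/def2-SVP, in electronic energy: the two values count as about the same. In turn, the barrier, counted from the separated molecules, moves by 0.5 kcal/mol on the way from the gas phase into a conductor-like polarizable continuum model of acetonitrile, at B3LYP-D3(BJ)/def2-SVP, in electronic energy: the two values count as about the same. Finally, the barrier, counted from the separated molecules, falls by 1.1 kcal/mol on the way from the gas phase into the SMD (solvation model based on density) continuum model of acetonitrile, at B3LYP-D3(BJ)/def2-SVP, in electronic energy.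

Where does the step lead? The path ends with a -28.9 kcal/mol reaction energy at ωB97M-V/def2-TZVP//B3LYP-D3(BJ)/def2-SVP in the gas phase, in electronic energy, between the minima at the two ends of the path. The same path shows a -20.7 kcal/mol reaction energy at B3LYP-D3(BJ)/def2-SVP in the gas phase, in electronic energy, between the minima at the two ends of the path. The two sides have a -34.2 kcal/mol reaction energy at ωB97M-V/def2-TZVP//B3LYP-D3(BJ)/def2-SVP in the gas phase, in electronic energy, between the separate, relaxed molecules of the two sides. The blind forecast of -36.0 kcal/mol for the reaction energy in electronic energy between the separate, relaxed molecules of the two sides at ωB97M-V/def2-TZVP//B3LYP-D3(BJ)/def2-SVP in the gas phase lies 1.8 kcal/mol under the calculated value and counts as a hit.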